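The bonds to make and break are named by the labels of `O=[C:1]([N:9]=[N+:4]=[N-:2])[C:8]1(c2ccccn2)CC1>>[N:2]#[N:4].O=[C:1]=[N:9][C:8]1(c2ccccn2)CC1`: C8-N9 is made, and C8-C1 and N9-N4 are broken. The step drawn here, read from left to right, is a Curtius rearrangement. The reactant, `O=[C:1]([N:9]=[N+:4]=[N-:2])[C:8]1(c2ccccn2)CC1`, is an acyl azide. Its carbonyl carbon C1 carries the oxygen, the azide chain through N9, and C8. The chain runs from N9 through N4 to N2, with double bonds drawn along it, a formal positive charge on N4 and a formal negative charge on N2. C8 is a quaternary carbon: besides C1 it bears a pyridine ring, attached through the ring carbon next to the pyridine nitrogen, and two methylene carbons, which close a three-membered ring with it. The pyridine ring and the three-membered ring stand unchanged on both sides of the reaction as drawn. Two products are drawn. One is dinitrogen, `[N:2]#[N:4]`: N9-N4 is lost, and N4-N2 rises to a triple bond. The other is the isocyanate `O=[C:1]=[N:9][C:8]1(c2ccccn2)CC1`. In it C8-N9 is the new bond, and C1-N9 rises to a double bond. C8 now bears N9 in place of C1. C1 bears two double bonds, one to oxygen and one to N9, and has lost its bond to carbon. N9 bears C1 and C8, and no formal charge is drawn on any atom of either product. The geometries come from B3LYP-D3(BJ)/def2-SVP; the barriers, electronic energies in the gas phase, count from the reactant at its lowest located minimum. From B3LYP-D3(BJ)/def2-SVP to ωB97M-V/def2-TZVP this step's barrier goes from 38.6 kcal/mol to 29.7 kcal/mol: by -8.9 kcal/mol. Of its class 203 steps are computed alike: for them that move has a median of -8.0 kcal/mol, and eight of ten lie between -9.1 kcal/mol and -7.2 kcal/mol: this step lies inside that span. In eight of ten or more of these steps the class's median, added to the barrier at B3LYP-D3(BJ)/def2-SVP, gave the barrier at ωB97M-V/def2-TZVP to within 1.1 kcal/mol: on a next step of the class computed alike allow for that much. This step's own sum, 30.6 kcal/mol, misses its barrier at ωB97M-V/def2-TZVP by 0.9 kcal/mol: within the allowance.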